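What does the transition state look like when `C=C(C)/[C:7](=[N:1]/[CH:6]=C)[NH:2]C>>C=C(C)[C:7]#[N:1].C=[CH:6][NH:2]C` falls apart, and how high is the barrier?

The forecaster judged this step to be a four-centre fragmentation. Let us read the same structures slowly, since everything starts there. C7 carries the isopropenyl group and two nitrogens. N1 is double-bonded to C7 and bears the vinyl carbon C6, while N2 is single-bonded to C7 and bears a methyl group and a hydrogen. On the product side, N2-C6 forms, C6-N1 breaks, N2-C7 breaks, and C7-N1 rises to a triple bond. One molecule thus gives two: a nitrile and a secondary amine carrying the vinyl group.

The forecaster pictured a four-membered ring of N1, C7, N2 and C6 at the transition state, with C6 bridging the two nitrogens. It reasoned that moving a carbon between two heteroatoms through such a ring would be electronically poorly matched and therefore expensive. Several features should soften that cost. The isopropenyl group should conjugate with the developing nitrile, and the methyl on N2 should make that nitrogen a better acceptor for C6. The new enamine should also gain from its own conjugation. The forecaster argued that the overall change from amidine to nitrile and enamine would be not strongly uphill, which should keep the barrier from becoming extreme. It concluded that the barrier would land where the cost of the ring and these helps balance. At the transition state, C6 should sit nearly symmetrically between the two nitrogens. The forecaster expected the breaking bond C6-N1 to be a little shorter than the forming bond N2-C6. It concluded that the transition state would be central.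

Now to the calculation, and we will take geometry before energy, one bond at a time. Start with the bond that C6 has to leave. The computed path takes C6-N1 from a C6-N1 distance of 1.38 Å at the reactant end of the path to a C6-N1 distance of 1.86 Å at the transition state. The forecast of 1.95 Å for C6-N1 is 0.09 Å longer than the calculated value and counts as a hit.

The bond that C6 has to reach comes next. For this new bond the optimised structures have an N2-C6 distance of 1.39 Å at the product end of the path and an N2-C6 distance of 1.65 Å at the transition state. The forecast of 2.05 Å for N2-C6 is 0.40 Å longer than the calculated value. The guess that C6-N1 would be a little shorter than N2-C6 at the transition state does not hold: it is the longer of the two.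

Then there is the third bond, N2-C7, the one that joins the two product fragments. Its path runs from an N2-C7 distance of 1.38 Å at the reactant end of the path to an N2-C7 distance of 1.50 Å at the transition state. C6-N1 at the transition state, 1.86 Å, is longer than N2-C7, 1.50 Å.

Lengths tell us where the atoms are, so let us turn to the bonding itself. For the next numbers, charges are IAO charges and bond orders are Wiberg bond orders in the IAO basis, at B3LYP-D3(BJ)/def2-SVP. The ring in the calculation has a bond order of 0.72 for N2-C6 at the transition state, a bond order of 0.52 for C6-N1 and a bond order of 0.86 for N2-C7. The remaining bond, C7-N1, carries a bond order of 1.95 for C7-N1. Around the same ring, C7 has a charge of 0.25 e on C7 at the reactant end of the path and a charge of 0.17 e on C7 at the transition state. On N1 the values are a charge of -0.35 e on N1 at the reactant end of the path and a charge of -0.38 e on N1 at the transition state.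

How far has each bond travelled by this point? N2-C6 has covered 62% of the way to its product bond order, and C6-N1 has covered 55% of the way to its product bond order. N2-C7 has covered 28% of the way to its product bond order. C6-N1 is further along than N2-C7 at the transition state, and at the transition state, N2-C7 is less advanced than N2-C6. The three forming and breaking bonds have made 48% of their change in bond order on average at the transition state, with a synchronicity of 0.79 at the transition state. As to the character of the structure as a whole, the blind forecast that the transition state would be central holds: the transition state is central. Along the path the bonds change in one stage, and along the path N2-C6 and C6-N1 change together.

That leaves your other question, the energy. What follows is electronic energy at ωB97M-V/def2-TZVP on geometries from B3LYP-D3(BJ)/def2-SVP in the gas phase wherever nothing else is named, with each barrier counted from the minimum at the reactant end of the path. Comparing the two ends of the path, the calculation arrives at a reaction energy in electronic energy between the minima at the two ends of the path at ωB97M-V/def2-TZVP//B3LYP-D3(BJ)/def2-SVP in the gas phase that comes to 4.9 kcal/mol. The climb itself comes out as a 73.1 kcal/mol barrier in electronic energy above the minimum at the reactant end of the path at ωB97M-V/def2-TZVP//B3LYP-D3(BJ)/def2-SVP in the gas phase. The blind forecast of 48.0 kcal/mol for the barrier in electronic energy above the minimum at the reactant end of the path at ωB97M-V/def2-TZVP//B3LYP-D3(BJ)/def2-SVP in the gas phase lies 25.1 kcal/mol under the calculated value.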